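`C[C:3]1(C)[CH:1]=[CH:7][CH:2]=[CH:5][S:9]1>>C[C:3](C)=[CH:1]/[CH:7]=[CH:2]\[CH:5]=[S:9]`

`C[C:3]1(C)[S:9][CH:5]=[CH:2][CH:7]=[C:1]1[N+](=O)[O-]>>C[C:3](C)=[C:1]([N+](=O)[O-])/[CH:7]=[CH:2]\[CH:5]=[S:9]`

Taken from left to right as drawn, the one reaction is a six-electron ring opening of a 2H-thiopyran, in which the bond from sulfur to the saturated ring carbon breaks, to an open-chain thiocarbonyl compound with a cis middle double bond and so is the other.

The single change between the two drawings is the group on C1: the hydrogen member has a hydrogen there, the nitro member a nitro group. On the left-hand side of each reaction stands a six-membered ring of five carbons and one sulfur, with two methyl groups on its one saturated carbon. That saturated carbon is C3, and the sulfur, S9, is bonded to it and to C5. The ring carries its two double bonds at C1-C7 and C2-C5. On the right-hand side the ring is gone, and each product is an open chain that runs from C3 through C1, C7, C2 and C5 to S9 at its end. The right-hand side has double bonds at C3-C1, C7-C2 and S9-C5 that the left-hand side lacks. The bond S9-C3 breaks, and C1-C7 and C2-C5 are single bonds on the right. The nitro group stands directly on C1 on both sides, an atom whose bonds change. On the left, C1 is next to C3, one end of the bond that breaks; on the right, C1 is one end of the new double bond to C3.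

What is compared throughout is the electronic reaction energy at B3LYP-D3(BJ)/def2-SVP; for both members the reaction energy is taken between the reactant and the product, each at its lowest located minimum, right-hand side less left-hand side; a difference of 1.0 kcal/mol or less is too close to call; above that, the lower reaction energy is the more negative or less positive one; reactants and products keep their gas-phase structures, and the solvent model is applied to these in a single-point calculation.

In the gas phase the hydrogen member shows a reaction energy of 10.9 kcal/mol, the nitro member one of 20.9 kcal/mol, so that the hydrogen member lies 10.0 kcal/mol lower.

In a conductor-like polarizable continuum model of toluene the reaction energy of the hydrogen member is 9.6 kcal/mol and that of the nitro member 20.4 kcal/mol; the two differ by 10.8 kcal/mol, with the hydrogen member the lower.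

Subtracting the hydrogen member's reaction energy from the nitro member's gives the energy of a formal exchange: the nitro member's reaction forwards, the hydrogen member's backwards.

Putting the conductor-like model of toluene in place of the gas phase shifts the hydrogen member's reaction energy by -1.3 kcal/mol and the nitro member's by -0.5 kcal/mol; with its sign, the difference is +10.0 kcal/mol before and +10.8 kcal/mol after the change, 0.8 kcal/mol apart.

For this class the count runs over 222 pairs, which draw on 205 reactions: one reaction energy shifts by 0.7 kcal/mol and a pair's difference by 0.3 kcal/mol (median sizes); in eight pairs out of ten the difference changes by 0.6 kcal/mol at most; of 181 pairs with a lower member in the gas phase, that member is still the lower in the conductor-like model of toluene in 177, the other one in none, and the call is too close in 4; this pair was itself counted.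

In the case of one more pair from this class, the difference in the conductor-like model of toluene can be put equal to the one in the gas phase, a rule that is off by 0.6 kcal/mol or less eight times out of ten; in 177 of the 181 ranked pairs the lower member stays the same; for a single reaction energy the median shift is 0.7 kcal/mol, two times the difference's 0.3 kcal/mol or more; the accuracy of the continuum model is not what these counts test.

This pair's own difference changes by 0.8 kcal/mol between the two settings, outside the rule's 0.6 kcal/mol; the hydrogen member stays the lower member, in the gas phase and in the conductor-like model of toluene.

How often such an estimate holds was counted on some computed cases of the class; for further cases it may hold less often.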